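`CC(=O)c1ccc([C:8]([CH2:1][O:4][CH:9]=[CH2:2])=[CH2:3])cc1`

I start with what sits on the reacting atoms. C8 carries an aryl ring with an acetyl group para to it. C8 also holds the methylene end C3 by a double bond and the methylene C1 by a single bond. C1 carries O4. O4 carries C9, and C9 holds the methylene end C2 by a double bond. So O4 links an allyl unit to a vinyl unit. The step as drawn: `CC(=O)c1ccc([C:8]([CH2:1][O:4][CH:9]=[CH2:2])=[CH2:3])cc1>>CC(=O)c1ccc([C:8](=[CH2:1])[CH2:3][CH2:2][CH:9]=[O:4])cc1`.

The step drawn here, read from left to right, is a Claisen-type [3,3]-sigmatropic rearrangement of an allyl vinyl or allyl aryl ether, sulfide or amine.

Now the bonds. C2-C3 forms. O4-C1 breaks. C9-O4 rises to a double bond, and C1-C8 rises to a double bond. C2-C9 drops to a single bond, and C8-C3 drops to a single bond. I count the atoms involved: C1, O4, C9, C2, C3, C8. The reacting atoms form a ring of six atoms at the transition state, a boat.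

Now what one would expect from these structures. The forecaster reasoned that a boat would cost energy relative to a chair. It expected a barrier somewhat above that of a chair for that reason. The forecaster thought the aryl group on C8 would stabilise the transition state, and it expected the acetyl group to add little to the barrier. The forecaster reasoned that O4-C1 would be weak and polarizable, so it expected O4-C1 to change before C2-C3. The forecaster judged that the transition state would be central. The forecaster pictured one continuous stage through a single saddle point.

Time for the calculation. The setting, unless another is named: electronic energy, B3LYP-D3(BJ)/def2-SVP, the gas phase, with a barrier measured from the minimum at the reactant end of the path. Bond orders are Wiberg bond orders in the IAO basis.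

I watch C2-C3 and O4-C1 along the path. 4% of the way along the stretch of the path in which the bonds change, the electronic energy at B3LYP-D3(BJ)/def2-SVP in the gas phase lies 16.4 kcal/mol above the minimum at the reactant end of the path; C2-C3 measures 2.70 Å (bond order 0.04), O4-C1 measures 1.48 Å (0.87).

Where does the transition state lie? The transition state lies at 42% of the stretch of the path in which the bonds change. The blind forecast that the transition state would be central holds: judged by how far the bond changes have come at the transition state, 43% on average (under 40% early, over 60% late), the transition state is central; the per cent of the stretch says where it lies on the way, which is another measure.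

Now the height of the top. The calculation reaches a barrier that comes to 35.6 kcal/mol above the minimum at the reactant end of the path, in electronic energy at ωB97M-V/def2-TZVP//B3LYP-D3(BJ)/def2-SVP in the gas phase. Beside it stands a barrier that comes to 30.7 kcal/mol above the minimum at the reactant end of the path, in electronic energy at B3LYP-D3(BJ)/def2-SVP in the gas phase. The blind forecast of 33.0 kcal/mol for the barrier in electronic energy above the minimum at the reactant end of the path at B3LYP-D3(BJ)/def2-SVP in the gas phase proved 2.3 kcal/mol too high.

Do O4-C1 and C2-C3 change together or one after the other? O4-C1 is half changed at 40% of the stretch of the path in which the bonds change; C2-C3 is half changed at 55% of that stretch. The blind forecast that O4-C1 would change before C2-C3 along the path has the numbers leaning in its favour: they put O4-C1 ahead, though not by enough on every measure for a firm call.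

I stay with C2-C3 and O4-C1. 49% of the way along the stretch of the path in which the bonds change, the electronic energy at B3LYP-D3(BJ)/def2-SVP in the gas phase lies 30.1 kcal/mol above the minimum at the reactant end of the path; C2-C3 measures 2.29 Å (bond order 0.41), O4-C1 measures 1.98 Å (0.35).

The path goes on beyond the point at 49% of that stretch: the energy there is still 43.4 kcal/mol above the minimum at the product end of the path. The calculation gives a -13.3 kcal/mol reaction energy between the minima at the two ends of the path, in electronic energy at B3LYP-D3(BJ)/def2-SVP in the gas phase.

One last question: how many stages does the path take? The blind forecast that the path would run in one stage holds: the path runs in one stage.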